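The question: which bonds change, and between which atoms, in the step `O=[S@@:6]1[O:9][CH2:2][CH:7]=[CH:5][C@@H:4]1c1ccc(C(F)(F)F)cc1>>O=[S:6]=[O:9].FC(F)(F)c1ccc(/[CH:4]=[CH:5]\[CH:7]=[CH2:2])cc1`, and what barrier does the step have? As drawn, from left to right, this step is a retro-hetero-Diels-Alder loss of sulfur dioxide from a sultine to a diene.

Two bonds have to be broken, C4-S6 and C2-O9, and no bond forms between atoms that were unbonded in the reactant. The bonds to be made are double bonds from existing single bonds: C4-C5 rises to a double bond, C7-C2 rises to a double bond and O9-S6 rises to a double bond. C5-C7, the double bond of the reactant, drops to a single bond.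

The reactant is a six-membered ring of one sulfur, one oxygen and four carbon atoms, linked in the sequence S6, O9, C2, C7, C5, C4 and back to S6. S6 bears O9, C4 and an unlabelled oxygen outside the ring, to which it is doubly bonded. C2 is a methylene group between O9 and C7. C7 and C5 each carry one hydrogen. C4 carries one hydrogen and a phenyl ring, and that ring has a trifluoromethyl group para to C4. S6 and C4 are stereocentres as drawn.

The ring is gone in the products, and so are both stereocentres. One product is sulfur dioxide, with S6 bearing O9 and the unlabelled oxygen. The other is an open-chain diene with a methylene end at C2; at its far end, C4 bears the aryl ring, drawn cis to C7 across C4-C5.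

Counted from the reactant at its lowest located minimum: electronic energies, gas phase, geometries from B3LYP-D3(BJ)/def2-SVP throughout. At B3LYP/def2-SVP this step's barrier is 24.3 kcal/mol, at B3LYP-D3(BJ)/def2-SVP 22.5 kcal/mol: a move by -1.8 kcal/mol. The 82 steps of its class computed alike show -0.5 kcal/mol in the median for that change, eight of ten between -2.0 kcal/mol and +0.2 kcal/mol: this step lies inside that span. Between B3LYP/def2-SVP and B3LYP-D3(BJ)/def2-SVP the class's median move is small, -0.5 kcal/mol: on a next step of this class computed alike it is the allowance that counts: 1.5 kcal/mol around the barrier at B3LYP/def2-SVP with the median added, as in eight of ten or more of these steps. For this step too the sum came within the allowance: 23.8 kcal/mol, 1.3 kcal/mol from its barrier at B3LYP-D3(BJ)/def2-SVP; with nothing added the two barriers lie 1.8 kcal/mol apart; this step is itself among the 82 steps counted. B3LYP-D3(BJ)/def2-SVP puts this step's barrier too low: on the same geometries ωB97M-V/def2-TZVP gives 31.7 kcal/mol.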